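What happens when the ketene `O=[C:9]=[CH:4]F` meets the aldehyde `COc1ccccc1[CH:5]=[O:6]`, and how high is the barrier?

Good question, and the drawings answer its opening half. Look at what sits on the reacting atoms. In the ketene, C4 carries one fluorine and one hydrogen and is double-bonded to C9, and C9 is double-bonded to the terminal oxygen as well, which gives C9 two double bonds and no other substituent. In the aldehyde, C5 carries one hydrogen and a benzene ring and is double-bonded to O6. That ring bears a methoxy group on the carbon next door to the one holding C5, so the ether oxygen stands ortho to the carbonyl group.

Now put the product beside them: `COc1ccccc1[C@H:5]1[C@H:4](F)[C:9](=O)[O:6]1`. Read it and you find a four-membered ring, a beta-lactone. Its ring atoms are C4, C5, O6 and C9. The fluorine and its hydrogen stay on C4, the methoxyphenyl group and its hydrogen stay on C5, and the terminal oxygen of the ketene stays on C9 as the carbonyl oxygen of the lactone. The aldehyde carbon C5 has joined the fluorine-bearing carbon C4, and the aldehyde oxygen O6 has joined the central ketene carbon C9. C4 and C5 each now hold four different groups, and the drawing gives a definite configuration at both.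

Count the changes from there. C4-C5 forms and C9-O6 forms, so two bonds form. C4-C9 drops to a single bond, and C5-O6 drops to a single bond. The calculation treats all of this as a single step, with one saddle point between the complex of the two molecules and the lactone. That leaves the second half of your question: how high is that saddle point?

Each number in a solvent rests on single points at the gas-phase geometries, in electronic energy at B3LYP-D3(BJ)/def2-SVP, and is set against the gas phase; the barrier is counted from the complex of the two partners; up to 0.5 kcal/mol counts as about the same. For the step as a whole, the calculation gives a barrier of 11.8 kcal/mol in the gas phase. Acetonitrile lowers the barrier by 4.0 kcal/mol in the conductor-like model and lowers it by 4.5 kcal/mol in SMD. Toluene lowers the barrier by 2.0 kcal/mol in the conductor-like model and lowers it by 2.3 kcal/mol in SMD. In the conductor-like model the barrier comes out 2.0 kcal/mol lower in acetonitrile than in toluene. Charges are IAO charges. The labelled atoms are C4 and C9 of the ketene and C5 and O6 of the aldehyde, and at them C4-C5 forms, C9-O6 forms, and C4-C9 and C5-O6 each drop to a single bond. Signs aside, the labelled atoms bear 0.11 e less charge at the transition state than at the reactant end of the path. In every 100 steps computed alike whose labelled atoms bear over 0.10 e less charge, signs aside, at the transition state, acetonitrile in the conductor-like model lowers the barrier in 30, raises it in 35 and leaves it about the same in 35: this step belongs to the 30 with the lower barrier; in SMD acetonitrile lowers this step's barrier.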